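The forecaster could see the structures, the two bonds that change, the level, the medium and what was being asked; it could see no number of the calculation. Drawn out, the step is `c1cc(ccc1)-n1nc(cc1-c1ccc(Br)cc1)-c1ccccc1NC(=O)Cc1cn(-c2ccccc2)nc1[O-:6].C[CH2:7][Br:8]>>c1cccc(c1)-n1cc(c([O:6][CH2:7]C)n1)CC(Nc1ccccc1-c1cc(n(n1)-c1ccccc1)-c1ccc(cc1)Br)=O.[Br-:8]`.

What happens here is an SN2 attack on an alkyl halide by an aryloxide.

On the left, O6 carries a formal negative charge and is attached to a five-membered ring with two adjacent nitrogens, one of them bearing a phenyl group. The same ring carries a methylene group joined to an amide carbonyl. In the bromoethane, C7 is the methylene carbon, bonded to a methyl group and to Br8. O6-C7 forms and C7-Br8 breaks. In the product, O6 is bonded to C7, and bromide is an anion of its own.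

The forecaster reasoned that O6 would be much less reactive than a localized oxygen anion. It thought that the ring and the phenyl group on nitrogen would spread the charge, so that O6 would act like a phenoxide or enolate oxygen. The forecaster assumed that the nearby amide hydrogen would make a contact with O6, and that this contact would weaken as charge moved toward bromine. The large substrate should also hold the bromoethane in stabilizing contacts. The methyl group on C7 should add a further cost. The forecaster concluded that these effects would give a definite value for the barrier. It pictured a fairly central transition state. It expected C7-Br8 to be clearly stretched beyond its length in the reactant. It expected O6-C7 to remain clearly beyond its length in the product.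

How high is the climb?

Geometries and energies rest on the neural network potential OrbMol v2.

Gas-phase electronic energy is meant, counted from the partners' complex, unless said otherwise.

The computation finds a barrier of 16.0 kcal/mol. The blind guess of 16.0 kcal/mol for the barrier was right to the printed digit. The path was followed from a single starting conformer.

Now for the two bonds. Charges and Wiberg bond orders are from GFN2-xTB.

The new carbon-oxygen bond comes out with an O6-C7 distance of 1.45 Å at the path's product end. The saddle point shows O6-C7 of length 2.05 Å in the transition structure. The forecast of 2.00 Å for O6-C7 was 0.05 Å too short.

The same picture carries O6-C7 with a bond order of 0.31.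

On the bromine side, the bromoethane has a C7-Br8 length of 1.98 Å at the path's reactant end. The optimised saddle point carries C7-Br8 with a bond order of 0.52 at the saddle point and C7-Br8 measuring 2.46 Å in the transition structure. The guess of 2.39 Å for C7-Br8 turned out 0.07 Å too short. The potential approximates ωB97M-V with def2-TZVPD.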